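`O=[c:8]1oc[cH:2][nH:7]1`

We start with the ring in which the bonds change: at the saddle point the reacting atoms C2, H2 and N7 form a ring of three atoms. Let us draw the step around it. The reactant is `O=[c:8]1oc[cH:2][nH:7]1`, a five-membered ring with a carbonyl carbon C8 between a ring oxygen and N7, and with C2 next to N7. C2 carries H2, and N7 carries a hydrogen of its own. In the product `O=[C:8]1OC=[C-:2][NH2+:7]1` the hydrogen H2 sits on the neighbouring atom. C2-H2 breaks and N7-H2 forms. As drawn, N7 then holds two hydrogens and a positive formal charge, and C2 is left with a negative one. Nothing else in the drawn skeleton changes its partners.

We have one set of geometries for this step, the saddle point and the minima on both sides, all optimised at B3LYP-D3(BJ)/def2-SVP. The other levels are single points on those geometries. What do we want to know? How high is the climb to this saddle point, and how much does that number move when we change the level?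

Before any energy goes on the board, we fix our convention: what follows is electronic energy at B3LYP-D3(BJ)/def2-SVP in the gas phase wherever nothing else is named, with each barrier counted from the minimum at the reactant end of the path.

We take the shifts one level at a time. Keeping the basis set and going to the neighbouring level, the calculation gives this result: in electronic energy in the gas phase, the change from B3LYP-D3(BJ)/def2-SVP to B3LYP/def2-SVP//B3LYP-D3(BJ)/def2-SVP moves the barrier, counted from the minimum at the reactant end of the path, by 0.2 kcal/mol, which counts as about the same. Going on to the remaining level, we find that in electronic energy in the gas phase, the change from B3LYP-D3(BJ)/def2-SVP to ωB97M-V/def2-TZVP//B3LYP-D3(BJ)/def2-SVP lowers the barrier, counted from the minimum at the reactant end of the path, by 2.3 kcal/mol.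

Now the barriers themselves, in the same order. The calculation tells us that on the geometries optimised at B3LYP-D3(BJ)/def2-SVP, the saddle point's and those of the minima on both sides, the barrier in electronic energy above the minimum at the reactant end of the path in the gas phase comes to 94.7 kcal/mol at B3LYP-D3(BJ)/def2-SVP, 94.9 kcal/mol at B3LYP/def2-SVP and 92.4 kcal/mol at ωB97M-V/def2-TZVP.

How do the two ends of the path stand to each other? At the geometry's own level the calculation gives a reaction energy in electronic energy between the minima at the two ends of the path at B3LYP-D3(BJ)/def2-SVP in the gas phase that comes to 74.4 kcal/mol. Next we write a reaction energy in electronic energy between the minima at the two ends of the path at B3LYP/def2-SVP//B3LYP-D3(BJ)/def2-SVP in the gas phase that comes to 74.8 kcal/mol. Beside these two the calculation gives a reaction energy in electronic energy between the minima at the two ends of the path at ωB97M-V/def2-TZVP//B3LYP-D3(BJ)/def2-SVP in the gas phase that comes to 69.8 kcal/mol.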